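`CC/[N:2]=[CH:1]/[N:6](C)[C:7](C)=O`

C7-N2 is the bond to be made and C7-N6 the bond to be broken in `CC/[N:2]=[CH:1]/[N:6](C)[C:7](C)=O>>CC[N:2](/[CH:1]=[N:6]/C)[C:7](C)=O`. As drawn, from left to right, this step is a 1,3-shift of an acyl group between the two nitrogens of an amidine.

What is the starting molecule? It is an open chain with C1 at its centre. C1 bears one hydrogen and is joined to both nitrogens, by a double bond to N2 and by a single bond to N6. N2 carries an ethyl group and has two neighbours as drawn. N6 has three: C1, a methyl group and C7. C7 is the carbonyl carbon of an acetyl group, and it bears a methyl group and a doubly bonded oxygen.

How are the two nitrogens related? They are linked through C1 alone, so C7 passes from one nitrogen to the other across that single carbon. No other atom stands between them.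

What becomes of the double bond between the nitrogens and C1? It changes place as the acetyl group does. N6-C1 rises to a double bond, and C1-N2 drops to a single bond.

What stays where it was? The ethyl group stays on N2 and the methyl group stays on N6. C1 keeps its hydrogen, and C7 keeps its methyl group and its oxygen. No atom enters or leaves, no formal charge is drawn on either side, and the two structures are isomers.

What is new in the product? N2 now bears the ethyl group, the acetyl group and C1, while N6 bears its methyl group and a double bond to C1.

Counted from the reactant at its lowest located minimum: electronic energies, gas phase, geometries from B3LYP-D3(BJ)/def2-SVP throughout. Between B3LYP-D3(BJ)/def2-SVP and B3LYP-D3(BJ)/def2-TZVP this step's barrier moves by -0.1 kcal/mol: from 40.8 kcal/mol to 40.7 kcal/mol. Over 68 steps of the class, computed alike, that change has a median of +0.2 kcal/mol; its middle eight tenths run from -0.5 kcal/mol to +1.0 kcal/mol: this step lies inside that span. Between B3LYP-D3(BJ)/def2-SVP and B3LYP-D3(BJ)/def2-TZVP the class's median move is small, +0.2 kcal/mol: on a next step of this class computed alike it is the allowance that counts: 0.8 kcal/mol around the barrier at B3LYP-D3(BJ)/def2-SVP with the median added, as in eight of ten or more of these steps. This step's own sum, 41.0 kcal/mol, misses its barrier at B3LYP-D3(BJ)/def2-TZVP by 0.3 kcal/mol: within the allowance; without the median added the miss is 0.1 kcal/mol; this step is one of the 68 steps counted.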